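`C[S@+:8]([CH2-:7])[CH2:4][CH2:3]c1ccccn1`

In the reactant, the sulfur S8 carries a formal positive charge and three carbons: a methyl group, the methylene C7 with its formal negative charge, and the methylene C4. C4 is bonded to C3, and C3 bears the hydrogen H3 and a pyridine ring, attached at the ring carbon next to the nitrogen. The atoms H3, C3, C4, S8 and C7 make one connected chain. The step as drawn is `C[S@+:8]([CH2-:7])[CH2:4][CH2:3]c1ccccn1>>C[S:8][CH3:7].c1ccc([CH:3]=[CH2:4])nc1`. The step drawn here, read from left to right, is an alpha',beta elimination of a free sulfonium ylide over five centres, the ylide carbon taking the beta hydrogen, giving an alkene and a sulfide.

Comparing the two sides, H3-C7 forms, H3-C3 breaks and C4-S8 breaks, and C3-C4 rises to a double bond. The sulfide keeps S8, C7 and the methyl group; the alkene keeps C3, C4 and the pyridine ring. Neither product carries a formal charge. The drawing names the bonds and their fate, and it leaves open how high the path climbs and how the changes are spaced along it.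

Unless something else is named, an energy here is an electronic energy at B3LYP-D3(BJ)/def2-SVP in the gas phase, and a barrier is counted from the minimum at the reactant end of the path. Throughout, bond orders are Wiberg bond orders in the IAO basis.

Where does the transition state lie? The transition state comes at 24% of the stretch of the path in which the bonds change. Judged by how far the bond changes have come at the transition state, 27% on average (under 40% early, over 60% late), the transition state is early; the per cent of the stretch says where it lies on the way, which is another measure. How high does the path stand there? The calculation gives a 4.0 kcal/mol barrier in electronic energy above the minimum at the reactant end of the path at B3LYP-D3(BJ)/def2-SVP in the gas phase. Beside it stands a 10.3 kcal/mol barrier in electronic energy above the minimum at the reactant end of the path at ωB97M-V/def2-TZVP//B3LYP-D3(BJ)/def2-SVP in the gas phase.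

The atoms to look at are H3, which passes from C3 to C7, and S8, which parts from C4. At 24% of the stretch of the path in which the bonds change the electronic energy at B3LYP-D3(BJ)/def2-SVP in the gas phase is 4.0 kcal/mol above the minimum at the reactant end of the path, with H3-C7 at 1.64 Å (bond order 0.31), H3-C3 at 1.26 Å (0.61), C4-S8 at 2.16 Å (0.56).

Which of H3-C3 and H3-C7 has come further at the transition state? H3-C3 and H3-C7 are about equally far along at the transition state. And along the whole path, do these two bonds change together or one after the other? Along the path H3-C3 and H3-C7 change together. Along the path the bonds change in one stage. At which place in the stretch does C4-S8 reach the midpoint of its change? C4-S8 reaches half of its change at 45% of the stretch of the path in which the bonds change.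

Near the close of the stretch, the atoms to look at are C7, which holds the former H3 in the sulfide, and C4, which S8 gives up. At 99% of the stretch of the path in which the bonds change the electronic energy at B3LYP-D3(BJ)/def2-SVP in the gas phase is 33.4 kcal/mol below the minimum at the reactant end of the path, with H3-C7 at 1.10 Å (bond order 0.94), H3-C3 at 2.29 Å (0.02), C4-S8 at 2.79 Å (0.09). At 99% of that stretch the path is not yet at its end: the energy there lies 5.5 kcal/mol above the minimum at the product end of the path. In the calculation, the step comes out with a reaction energy of -38.9 kcal/mol in electronic energy between the minima at the two ends of the path at B3LYP-D3(BJ)/def2-SVP in the gas phase.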